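The drawn reaction is `n1ccc(cc1)-c1oc([C:2]#[CH:1])nc1-c1ccc(F)cc1.[N-:4]=[N+:5]=[N:9]C1CCCCC1>>C1(CCCCC1)[n:9]1[cH:1][c:2](-c2nc(-c3ccc(F)cc3)c(-c3ccncc3)o2)[n:4][n:5]1`. On the left stand two molecules. The substrate is an oxazole ring that carries a terminal alkyne at the ring carbon between oxygen and nitrogen. C2 is the alkyne carbon bonded to that ring, and C1 is the alkyne carbon that bears hydrogen. The two remaining ring carbons of the oxazole carry a fluorophenyl group and a pyridine ring. The cyclohexyl azide has a chain of three nitrogens, N9, N5 and N4, and N9 is the one bonded to the cyclohexyl ring. On the right, a five-membered triazole ring stands on the oxazole, with the cyclohexyl group on one of its nitrogens. C1-N9 is one new bond, and C2-N4 is the other.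

The drawing shows a cycloaddition of an azide to a terminal alkyne that gives the 1,4-triazole.

The forecaster saw the drawings, the bonds that change, the method and what was asked, and no number. The forecaster reasoned that the barrier would come chiefly from bending the azide and the alkyne out of linearity and from closed-shell repulsion. The forecaster thought that the oxazole ring would act as a mild acceptor and lower the barrier slightly. The forecaster argued that dispersion contact between the cyclohexyl group and the substrate would lower it a little further. The forecaster assumed that no entropy penalty would appear in an electronic energy. The forecaster reasoned that the electron-poor ring carbon would polarise the alkyne and make C1 the more electrophilic end. The forecaster thought that N9 would carry the largest coefficient in the azide's highest occupied orbital and would act as the nucleophilic end. The forecaster concluded that C1-N9 would be the shorter of the two forming bonds at the transition state.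

Both energies and geometries were taken from OrbMol v2, a neural network potential. The potential approximates ωB97M-V with def2-TZVPD. A small network trained on related steps at the potential's target DFT level corrected both geometries and energies. Gas-phase electronic energy is meant, counted from the isolated molecules.

The addition of the azide to the alkyne has a barrier of 17.7 kcal/mol. The blind forecast of 17.0 kcal/mol for the barrier proved 0.7 kcal/mol too low. For the two sides of the equation the computation finds a reaction energy of -78.0 kcal/mol between the isolated, relaxed molecules of the two sides. The path was followed from one initial conformer.

Now the bonds themselves. Bond orders (Wiberg) and charges are those of GFN2-xTB. The forming bonds show a C1-N9 bond order of 0.29 at the saddle point and a C2-N4 bond order of 0.24. Between the alkyne carbons stands a C1-C2 bond order of 2.52. The azide chain shows an N9-N5 bond order of 1.48 and an N5-N4 bond order of 2.10.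

The triazole ring of the product has a C1-N9 separation of 1.34 Å at the product end and a C2-N4 distance of 1.36 Å at the product end of the path. The optimised saddle point has C1-N9 measuring 2.08 Å. The guess of 2.10 Å for C1-N9 turned out 0.02 Å too long. The other forming bond in that structure shows C2-N4 of length 2.20 Å in the transition state. The forecast of 2.27 Å for C2-N4 proved 0.07 Å too long.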